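At the saddle point of this step, five reacting atoms stand in a ring, and every bond that changes lies in that ring: `CC(=O)[C:1]#[N+:6][O-:5].CO[C:7]#[CH:9]>>CO[c:7]1[o:5][n:6][c:1](C(C)=O)[cH:9]1`.

The step drawn here, read from left to right, is a 1,3-dipolar cycloaddition of a nitrile oxide to an alkyne.

Start with the left side. The molecule `CC(=O)[C:1]#[N+:6][O-:5]` is the nitrile oxide, and its reacting chain has three atoms: C1, N6 and O5. As drawn, C1 is joined to N6 by a triple bond, N6 carries a formal plus charge, and O5, bound to N6 by a single bond, carries a formal minus charge. C1 has one further neighbour, the carbonyl carbon of an acetyl group, and that puts a ketone directly on a reacting carbon.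

The partner `[CH:9]#[C:7]OC` is the alkyne, and it brings the other two reacting atoms, C7 and C9, joined by a triple bond. C7 bears a methoxy group, attached through its oxygen. C9 bears one hydrogen, and the alkyne is a terminal one.

Now the right side. The product `CO[c:7]1[cH:9][c:1](C(C)=O)[n:6][o:5]1` has a five-membered ring and no formal charges. Reading round that ring gives O5, N6, C1, C9, C7 and back to O5.

Two bonds form. C1-C9 joins the carbon of the nitrile oxide to the hydrogen-bearing carbon of the alkyne. O5-C7 joins the oxygen of the nitrile oxide to the methoxy-bearing carbon. Both new bonds belong to the same step, and they close the ring. No atom leaves. C1-N6 and C9-C7, drawn as triple bonds on the left, are ring bonds on the right, and N6-O5 is the ring's link between nitrogen and oxygen.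

The groups stay on the atoms that brought them: the acetyl group on C1, the methoxy group on C7, the hydrogen on C9. In the product, C7 holds two oxygens, O5 of the ring and the methoxy oxygen. C1 stands between N6 and C9 and carries the ketone. C9 stands between the ketone-bearing carbon and the methoxy-bearing carbon.

How far a bond has come means the share that it has made of its change in Wiberg bond order between the path's two ends; energies are electronic, at B3LYP-D3(BJ)/def2-SVP, in the gas phase, counted from the complex of the two partners. The step has a barrier of 7.9 kcal/mol and a reaction energy of -86.7 kcal/mol. The saddle point has C1-C9 at 2.09 Å (bond order 0.29) and O5-C7 at 3.33 Å (bond order 0.08). At the saddle point the two forming bonds have come 15% of their way on the mean; its class, 118 steps computed alike, has a median of 18%, with eight of ten from 16% to 20%: this step lies at the lower edge of that span, within a point of its end. Up to a reaction energy of -76.2 kcal/mol, their median, these steps make up the more downhill half, with saddle points at a median of 17%; the other half at 19%: in this class the bonds have come less far at the saddle points of the more downhill steps; this step is of the more downhill half. Its class beside two others computed alike, in the order of their median reaction energies; each gives that median and the median of how far the bonds have come at the saddle points: this step's class, 118 steps: -76.2 kcal/mol, 18%; a hetero-Diels-Alder reaction of a diene with a heterodienophile, 614 steps: -15.4 kcal/mol, 43%; a 1,5-shift of an acyl group between the two oxygens of an enol ester of a 1,3-dicarbonyl compound, 73 steps: +0.3 kcal/mol, 50%. On a next step of this step's class allow for 2 points to either side of the class's median: eight of ten or more of its steps lie within that; less far the more downhill that next step is.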